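Start with what the drawing of `O=C1C=C[CH2:4][NH:9]1` shows. C4 is a saturated ring carbon that carries the two hydrogens H4a and H4b. On one side it is bonded to the nitrogen N9, which bears a hydrogen of its own and is joined to the carbonyl carbon. On the other side it is bonded to a carbon of the ring's carbon-carbon double bond. The ring as drawn has five members.

What has to happen to reach `[H][H]` and `[O-]C1=CC=[C:4]=[NH+:9]1`? Both hydrogens leave the same carbon: C4-H4a breaks, C4-H4b breaks, and H4a-H4b forms. In the drawn product N9-C4 rises to a double bond, the ring's original carbon-carbon double bond and the carbonyl bond drop to single bonds while the carbon-carbon bond between them rises to a double bond, the nitrogen carries a formal positive charge and the oxygen a formal negative one, and C4 holds a double bond on each side. At the saddle point H4a, H4b and C4 form a three-membered ring of reacting atoms, and N9-C4 lies outside that ring.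

A sceptic now asks what a barrier means before asking how high it is. Counted from where, in which kind of energy, and on whose geometries? The convention is this: barriers are counted from the minimum at the reactant end of the path; unless something else is named they are given in electronic energy, in the gas phase, at B3LYP-D3(BJ)/def2-SVP.

How high is the climb at the geometry's own level, and what do the two other levels give? According to the calculation, the barrier in electronic energy above the minimum at the reactant end of the path in the gas phase, always with the saddle point and the minima on both sides as optimised at B3LYP-D3(BJ)/def2-SVP, comes to 84.4 kcal/mol at B3LYP-D3(BJ)/def2-SVP, 91.2 kcal/mol at M06-2X/def2-TZVP and 89.7 kcal/mol at ωB97M-V/def2-TZVP.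

How far is each of the two from the geometry's own level? For one of them, going from B3LYP-D3(BJ)/def2-SVP to M06-2X/def2-TZVP//B3LYP-D3(BJ)/def2-SVP, in electronic energy in the gas phase, raises the barrier, counted from the minimum at the reactant end of the path, by 6.9 kcal/mol. For the other, going from B3LYP-D3(BJ)/def2-SVP to ωB97M-V/def2-TZVP//B3LYP-D3(BJ)/def2-SVP, in electronic energy in the gas phase, raises the barrier, counted from the minimum at the reactant end of the path, by 5.3 kcal/mol.

What lies at the product end of the path? The geometry's own level yields a reaction energy in electronic energy between the minima at the two ends of the path at B3LYP-D3(BJ)/def2-SVP in the gas phase that comes to 79.5 kcal/mol. A single point on the same minima returns a reaction energy in electronic energy between the minima at the two ends of the path at M06-2X/def2-TZVP//B3LYP-D3(BJ)/def2-SVP in the gas phase that comes to 79.1 kcal/mol. The remaining level has a reaction energy in electronic energy between the minima at the two ends of the path at ωB97M-V/def2-TZVP//B3LYP-D3(BJ)/def2-SVP in the gas phase that comes to 77.4 kcal/mol.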